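In `N1(C(=O)C[N:7](C2(C1=O)CCCCCCC2)C)CC(=O)NO.N(C(=O)[CH2:2][Cl:9])C>>CNC(=O)[CH2:2][N@+:7]1(C)CC(=O)N(CC(=O)NO)C(=O)C12CCCCCCC2.[Cl-:9]`, the nitrogen N7 of the substrate carries a methyl group, a methylene group and a ring carbon with no hydrogen on it. That methylene group is joined to a carbonyl carbon. The substrate has a six-membered ring and an eight-membered ring that share one carbon. In the chloroacetamide, C2 is a methylene carbon bonded to Cl9 and to the carbonyl carbon of an amide, whose nitrogen carries a methyl group and one hydrogen. The step is a substitution of halide by a tertiary amine. N7-C2 forms and C2-Cl9 breaks. The reactants are neutral; in the product N7 bears a positive formal charge and chloride stands as a separate anion.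

The forecaster reasoned that the amide carbonyl beside C2 would activate that carbon toward attack. It also expected the amide hydrogen to help the departing chloride and so to reduce the barrier. Against this, the forecaster judged N7 a poor nucleophile. The spiro carbon should shield its lone pair, and the nearby carbonyl should draw electron density away from it. Forming a fully substituted ammonium centre beside that carbon should also cost energy. The forecaster concluded that these influences would partly cancel in the barrier. For the geometry, the forecaster pictured a late transition state with C2-Cl9 strongly stretched. It expected the shielding of N7 to keep N7-C2 from closing fully.

The computed geometry shows an N7-C2 distance of 1.94 Å and C2-Cl9 at 2.42 Å at the saddle, and the three atoms span an angle N7-C2-Cl9 of 166° in the transition structure. On the two sides of the step, the same bonds measure a C2-Cl9 distance of 1.79 Å at the start of the path and an N7-C2 distance of 1.52 Å at the product end of the path. As for the forming bond, the blind guess of 2.05 Å for N7-C2 at the transition state came out 0.11 Å too long. The guess of 2.33 Å for C2-Cl9 lay 0.09 Å too short.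

How far have the two bonds changed? GFN2-xTB supplied the Wiberg bond orders and the charges. The computed structure carries an N7-C2 bond order of 0.44 in the transition structure and a C2-Cl9 bond order of 0.42. Which partner gives electrons here? The substrate has given up charge at the saddle point, and the chloroacetamide has taken up charge at the transition state.

What remains is the height of the step. A neural network potential named OrbMol v2 produced coordinates and energies. Values are gas-phase electronic energy, counted from the two partners' complex, except where stated. For this step the computation returns a barrier of 38.7 kcal/mol. The blind forecast of 28.0 kcal/mol for the barrier came out 10.7 kcal/mol too low. A single starting conformer lies behind the barrier. The potential was fitted to ωB97M-V with def2-TZVPD.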